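What does "the barrier" mean for the step `CS[C:2](=[S:1])[O:3][CH2:6]/[CH:9]=[CH:4]/c1ccco1>>CS[C:2]([S:1][C@@H:4](c1ccco1)[CH:9]=[CH2:6])=[O:3]`, and how does its value depend on the kind of energy and on the starting point of the count?

S1-C4 forms and O3-C6 breaks. In the same step C2-O3 rises to a double bond and S1-C2 drops to a single bond, while C6-C9 rises to a double bond and C9-C4 drops to a single bond. The atoms S1, C2, O3, C6, C9 and C4 make up the ring of six atoms at the transition state, and its shape is a boat. The step drawn here, read from left to right, is a [3,3] rearrangement of an O-allylic thiono compound to the S-allylic thiolo compound, drawn as one step.

Three questions are open. How high is the saddle point? What becomes of that height as one kind of energy replaces another? From which minimum does the count begin?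

The level is ωB97M-V/def2-TZVP//B3LYP-D3(BJ)/def2-SVP in the gas phase, the energies are given in electronic energy and a barrier is counted from the reactant at its lowest located minimum, unless something else is named. The bare electronic energy gives the step a barrier of 30.1 kcal/mol at ωB97M-V/def2-TZVP//B3LYP-D3(BJ)/def2-SVP in the gas phase, in electronic energy, above the reactant at its lowest located minimum. With zero-point energy included, the calculation finds a barrier of 28.2 kcal/mol at ωB97M-V/def2-TZVP//B3LYP-D3(BJ)/def2-SVP in the gas phase, in electronic energy with zero-point energy, above the reactant at its lowest located minimum. For this kind of energy, the barrier, counted from the reactant at its lowest located minimum, falls by 1.9 kcal/mol when electronic energy with zero-point energy takes the place of electronic energy at B3LYP-D3(BJ)/def2-SVP in the gas phase.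

The enthalpy of activation is the enthalpy difference between the transition state and the reactant at a given temperature. The step has a barrier of 28.2 kcal/mol at ωB97M-V/def2-TZVP//B3LYP-D3(BJ)/def2-SVP in the gas phase, in enthalpy, above the reactant at its lowest located minimum. For enthalpy, the barrier, counted from the reactant at its lowest located minimum, falls by 1.9 kcal/mol when enthalpy takes the place of electronic energy at B3LYP-D3(BJ)/def2-SVP in the gas phase.

Free energy in the harmonic treatment brings a barrier of 28.4 kcal/mol at ωB97M-V/def2-TZVP//B3LYP-D3(BJ)/def2-SVP in the gas phase, in free energy (harmonic, 1 atm), above the reactant at its lowest located minimum. For this free energy, the barrier, counted from the reactant at its lowest located minimum, falls by 1.7 kcal/mol when free energy (harmonic, 1 atm) takes the place of electronic energy at B3LYP-D3(BJ)/def2-SVP in the gas phase. With the low modes treated after Grimme, the step shows a barrier of 28.4 kcal/mol at ωB97M-V/def2-TZVP//B3LYP-D3(BJ)/def2-SVP in the gas phase, in free energy (low modes after Grimme, 1 atm), above the reactant at its lowest located minimum. The harmonic free energy at the other standard state comes out as a barrier of 28.4 kcal/mol at ωB97M-V/def2-TZVP//B3LYP-D3(BJ)/def2-SVP in the gas phase, in free energy (harmonic, 1 M), above the reactant at its lowest located minimum. The Grimme treatment at that standard state comes out as a barrier of 28.4 kcal/mol at ωB97M-V/def2-TZVP//B3LYP-D3(BJ)/def2-SVP in the gas phase, in free energy (low modes after Grimme, 1 M), above the reactant at its lowest located minimum.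

From where is the barrier counted? Up to this point the zero has been the reactant at its lowest located minimum. The path has a starting point of its own in the minimum at its reactant end, and from there the step has a barrier of 30.1 kcal/mol at ωB97M-V/def2-TZVP//B3LYP-D3(BJ)/def2-SVP in the gas phase, in electronic energy, above the minimum at the reactant end of the path.

Where does the step lead? The step shows a -2.7 kcal/mol reaction energy at B3LYP-D3(BJ)/def2-SVP in the gas phase, in electronic energy, between the minima at the two ends of the path. It has a -6.0 kcal/mol reaction energy at ωB97M-V/def2-TZVP//B3LYP-D3(BJ)/def2-SVP in the gas phase, in electronic energy, between the minima at the two ends of the path.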